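Both rings, with the hydroxyl and methyl groups on the oxygen-containing one, stay the same on both sides of this step, as does the isobutyl group. The molecule is `n1c(=O)n(c[cH:2][c:6]1[NH:4][C:5](CC(C)C)=[O:1])[C@@H]1O[C@@H]([C@H](CC1)O)C`. The moving part, the axis of the step, is C5-N4, the link between the carbonyl carbon and the nitrogen. No bond forms or breaks: this is a turn around the carbon-nitrogen bond of an N-aryl amide. N4 carries H4 and, through C6, the pyrimidinone ring, while C5 carries O1 and the isobutyl group. OrbMol v2 (a neural network potential) yielded the energies and geometries.

The forecaster was given the structures, the kind of step and a remark on the starting form, and no number. It took the start for the usual trans amide, with the pyrimidinone ring lying almost flat, the ring hydrogen on C2 pointing at O1 in a weak contact, and the dipoles comfortably arranged. It placed the end clearly above the start, and above what a plain anilide would pay, since the ring would be pushed against the isobutyl methylene, the contact to O1 would be lost, and the ring nitrogen would either face the crowded side or force a twist. It judged the barrier lower than in a simple alkyl amide, reasoning that the electron-withdrawing ring competed for the lone pair on N4 and weakened the axis, and that this lone pair could still feed into the ring at the saddle point. Losing the contact to O1 counted a little against that gain. For the axis it foresaw a stretch at the saddle point, with the amide's electron sharing broken and N4 turning pyramidal.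

OrbMol v2 aims to copy ωB97M-V with def2-TZVPD. C6 and H4 trade places: C6 is on the side of O1 at the start, H4 at the end. The measure is gas-phase electronic energy, from the first minimum. The computation finds a 14.4 kcal/mol barrier. A single initial conformer lies behind the barrier. The end lies 6.2 kcal/mol above the start, which leaves a barrier of 8.2 kcal/mol for the way back. The guess of 15.5 kcal/mol for the barrier proved 1.1 kcal/mol too high. For end minus start the forecast was 6.0 kcal/mol, 0.2 kcal/mol too low.

Two torsion angles trace the path. The torsion angle O1-C5-N4-H4 goes from about 180° at the start to 77° at the transition state and to about 15° at the end. The torsion angle O1-C5-N4-C6 goes from about 0° at the start to -70° at the saddle and to about -170° at the end. At the transition state both groups on N4 lean toward O1, one on each face of the carbonyl plane. At the transition state C5-N4 reads 1.45 Å; it is 1.38 Å at the start and 1.39 Å at the end. The guess for the axis at the transition state, 1.44 Å, was 0.01 Å too short. At the transition state the total of the bond angles around N4 comes to about 350°; it is 360° at the start and 360° at the end, and at the start the departure from flat about N4-C6 is about 0°, at the saddle point about 20°, at the end about 30°. At the start C5-O1 is 1.21 Å, at the transition state 1.20 Å, at the end 1.21 Å. Just one of the two ways over the top was calculated.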